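Here is the problem as it is set. Take the reaction `C#[C:7][CH:4](C)[OH:9].O=[C:6]=[O:3]>>C[CH:4]=[O:9].C#[C:7][C:6](=O)[OH:3]`, in which the alcohol `C#[C:7][CH:4](C)[OH:9]` and `O=[C:6]=[O:3]` give `C[CH:4]=[O:9]` and `C#[C:7][C:6](=O)[OH:3]`. How high is the barrier, and how long are C6-C7, O3-H9, C4-C7 and O9-H9 at the transition state? The saddle point and the energies are the RGD1 data set's: electronic energies at B3LYP-D3/TZVP in the gas phase, each side as the set optimised it, each molecule on its own. The set assigned the saddle point to this reaction with a trained classifier and reports no path followed from it at a DFT level. Bond orders (Wiberg, IAO basis) and IAO charges are ours, at B3LYP-D3(BJ)/def2-SVP on the set's geometries.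

Now the solution, and you begin with the drawn structures. Which bonds change? In the reactant, C7 of the alkynyl group is bonded to C4, and C4 carries the hydroxyl group made of O9 and H9. In the products, C7 is bonded to C6 and the former H9 to O3. So C6-C7 forms, O3-H9 forms, C4-C7 breaks and O9-H9 breaks. C4-O9 rises to a double bond, and C6-O3 drops to a single bond. What shape does that give you? The reacting atoms C4, C7, C6, O3, H9 and O9 close a ring of six atoms at the transition state.

What would you expect from the structures alone? The forecaster reasoned that the linear reactant should be a poor electrophile until it is bent, and that this bending would cost distortion energy. It reasoned that the broken carbon-carbon bond would be only partly repaid by the developing carbonyl group. The forecaster thought the step should be thermodynamically unfavourable, so it expected a high barrier and a late transition state. In such a transition state the forecaster expected a considerably stretched carbon-carbon bond, and it pictured the proton near the middle between its two oxygens.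

How high is the climb? The calculation finds a barrier above the separate reactants that comes to 50.0 kcal/mol. On that height, the blind forecast of 52.0 kcal/mol for the barrier lies 2.0 kcal/mol over the calculated value and counts as a hit. For the balance of the two sides you get a reaction energy of 19.5 kcal/mol. The way back has a reverse barrier of 30.5 kcal/mol above the separate products.

How far apart are the atoms? The optimised saddle point has lengths of 1.66 Å for C6-C7 and 1.43 Å for O3-H9 and 1.94 Å for C4-C7 and 1.06 Å for O9-H9 at the transition state. For the breaking carbon-carbon bond: the forecast of 2.15 Å for C4-C7 is 0.21 Å longer than the calculated value. The forecast of 1.25 Å for O9-H9 is 0.19 Å longer than the calculated value. The proton thus sits closer to O9 than in the forecaster's picture, which had it near the middle.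

The answer: a barrier of 50.0 kcal/mol above the separate reactants at B3LYP-D3/TZVP; C6-C7 at 1.66 Å and O3-H9 at 1.43 Å and C4-C7 at 1.94 Å and O9-H9 at 1.06 Å at the transition state.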